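We put the step on the board and read it from the left: `COC(=O)[C@:1]12C[C@](C)(CO)[C@H:5]([CH:9]=[CH:7]1)[O:3][C:8]2=O>>COC(=O)[C:1]1=[CH:7][CH:9]=[CH:5][C@@](C)(CO)C1.O=[C:8]=[O:3]`.

The forecaster thought that the bridge of C8 and O3 would leave as one small linear molecule, and that the six-membered carbocycle would stay behind as a cyclohexadiene. The step drawn here, read from left to right, is a retro-Diels-Alder loss of carbon dioxide from the bicyclic adduct of a 2-pyrone and an alkene.

Let us read the drawing slowly. C1 carries the ester group and is bonded to C7 and C8. C5 is bonded to C9 and O3, so the two bridge atoms span the ring from C1 across to C5. Two bonds break, C1-C8 and C5-O3. On the right of the arrow, C1-C7 rises to a double bond, C9-C5 rises to a double bond, and C7-C9 drops to a single bond. O3-C8 rises to a double bond in the small molecule that leaves.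

What did the forecaster make of this? The forecaster reasoned that the ester group on C1 should stabilise any radical or partial negative character developing there, so C1-C8 should give way readily. The forecaster argued that C5-O3 was anchored by an oxygen whose lone pair was already partly delocalized into the lactone carbonyl. The forecaster reasoned that two bonds must stretch before the stability of the leaving molecule paid back the cost, and it thought that ester conjugation in the product diene would lower that cost somewhat. The forecaster expected both bonds to be stretched at the transition state, and it expected that structure to be central, roughly midway between reactant and product.

We turn now to the calculation and take the energy of the step. Barriers are counted from the reactant at its lowest located minimum; unless something else is named they are given in electronic energy, in the gas phase, at ωB97X-D/def2-TZVP//B3LYP-D3(BJ)/def2-SVP. For the overall balance the calculation has a reaction energy in electronic energy between the separate, relaxed molecules of the two sides at ωB97X-D/def2-TZVP//B3LYP-D3(BJ)/def2-SVP in the gas phase that comes to -11.8 kcal/mol. The climb itself comes out as a barrier of 35.4 kcal/mol in electronic energy above the reactant at its lowest located minimum at ωB97X-D/def2-TZVP//B3LYP-D3(BJ)/def2-SVP in the gas phase. The blind forecast of 31.0 kcal/mol for the barrier in electronic energy above the reactant at its lowest located minimum at ωB97X-D/def2-TZVP//B3LYP-D3(BJ)/def2-SVP in the gas phase lies 4.4 kcal/mol under the calculated value.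

Now we look at the structure at the top. The optimised saddle point has a single imaginary frequency of 543i cm-1. Of the stretching of the two breaking bonds in the imaginary mode, C1-C8 makes up 70%.

We take the carbon-carbon side of the bridge next. The path starts with C1-C8 at 1.54 Å at the reactant end of the path and reaches C1-C8 at 1.84 Å at the transition state. The forecast of 2.30 Å for C1-C8 is 0.46 Å longer than the calculated value.

The carbon-oxygen side starts with C5-O3 at 1.45 Å at the reactant end of the path and reaches C5-O3 at 2.13 Å at the transition state. The forecast of 2.05 Å for C5-O3 is 0.08 Å shorter than the calculated value and counts as a hit.

For the electronic side of the picture, bond orders are Wiberg bond orders in the IAO basis and charges are IAO charges, at B3LYP-D3(BJ)/def2-SVP. The bond order of C1-C8 at the transition state, 0.54, is larger than that of C5-O3, 0.29. Around the ring the saddle point shows a bond order of 1.24 for C1-C7 at the transition state, a bond order of 1.40 for C9-C5 and a bond order of 1.48 for C7-C9. In the departing bridge we find a bond order of 1.51 for O3-C8. On O3 the calculation has a charge of -0.33 e on O3 at the reactant end of the path and a charge of -0.43 e on O3 at the transition state. Its partner C8 has a charge of 0.52 e on C8 at the reactant end of the path and a charge of 0.54 e on C8 at the transition state.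

Last, we ask where the saddle point stands between the two ends. C1-C8 stands at 40% of its change in bond order, and C5-O3 stands at 68% of its change in bond order. On average the two breaking bonds stand at 54% of their change in bond order. The blind forecast that the transition state would be central holds: the transition state is central.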